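`C[C:3](=O)[O:9]/[CH:1]=[C:7](/C1OCCO1)[C:5](C)=[O:2]`

We have two bonds to watch on the board, O2-C3 and O9-C3, in this step: `C[C:3](=O)[O:9]/[CH:1]=[C:7](/C1OCCO1)[C:5](C)=[O:2]>>C[C:3](=O)[O:2]/[C:5](C)=[C:7](/C1OCCO1)[CH:1]=[O:9]`. O2-C3 forms and O9-C3 breaks: the acyl carbon C3 passes from O9 to O2, and it keeps its methyl group and its own carbonyl oxygen. The chain between the two oxygens reorganises in the same step: C1-O9 rises to a double bond, C5-C7 rises to a double bond, O2-C5 drops to a single bond and C7-C1 drops to a single bond. On the left of the arrow O2 is a ketone oxygen on C5; on the right O9 is an aldehyde oxygen on C1.

Now the one change. The molecule on the board carries a 1,3-dioxolan-2-yl group on C7. Its partner carries a cyanomethyl group on that carbon, `C[C:3](=O)[O:9]/[CH:1]=[C:7](/CC#N)[C:5](C)=[O:2]`, and the same atoms react. C7 is an end of neither O2-C3 nor O9-C3; it is joined to C1 and to C5, the carbons that carry O9 and O2. What does this swap do to the barrier? How does C3 stand between O2 and O9 in each transition state? And where does each step end?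

Let us fix our energies. For everything on the board, barriers are counted from the reactant at its lowest located minimum; unless something else is named they are given in electronic energy, in the gas phase, at ωB97M-V/def2-TZVP//B3LYP-D3(BJ)/def2-SVP. In the calculation, from the cyanomethyl member to the 1,3-dioxolan-2-yl member the barrier in electronic energy above the reactant at its lowest located minimum at ωB97M-V/def2-TZVP//B3LYP-D3(BJ)/def2-SVP in the gas phase goes down by 4.7 kcal/mol, from 20.0 kcal/mol to 15.3 kcal/mol.

Now each transition state, taking up the forming bond at once. How long is the new bond as it joins C3 to O2? O2-C3 at the transition state of the cyanomethyl member, 1.76 Å, is longer than that bond at the transition state of the 1,3-dioxolan-2-yl member, 1.72 Å. Then we set the two bonds against each other inside each member, beginning with the cyanomethyl member: O2-C3 at the transition state of the cyanomethyl member, 1.76 Å, and O9-C3, 1.78 Å, are about the same. We do the same for the other member: O2-C3 at the transition state of the 1,3-dioxolan-2-yl member, 1.72 Å, is shorter than O9-C3, 1.76 Å.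

We turn to the breaking bond and to how far the two bonds have come. Here bond orders are Wiberg bond orders in the IAO basis, at B3LYP-D3(BJ)/def2-SVP. Side by side, the two members are about the same in the O9-C3 distance, the mean share of their change in bond order that the two forming and breaking bonds have made and the synchronicity, all at the transition state. Where on the path do these saddle points stand? The transition state is central in both members.

And the ends of the two steps? The calculation has it that the reaction energy in electronic energy between the separate, relaxed molecules of the two sides at ωB97M-V/def2-TZVP//B3LYP-D3(BJ)/def2-SVP in the gas phase for the cyanomethyl member, 3.8 kcal/mol, and that for the 1,3-dioxolan-2-yl member, 2.8 kcal/mol, are about the same. To finish, we set a second pair of barriers beside the pair we began with: the barrier in electronic energy above the reactant at its lowest located minimum at B3LYP-D3(BJ)/def2-SVP in the gas phase for the cyanomethyl member, 18.0 kcal/mol, is higher than that for the 1,3-dioxolan-2-yl member, 13.0 kcal/mol.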